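What all four paths share: the same two molecules, the diene `Cl[C:7]1=[CH:6][CH:1]=[CH:3]C1` and the alkene `COC(=O)[C:9](Cl)=[CH2:2]`. Chlorine stands on C7 of the diene, and C3, at the other end of the diene unit, carries a hydrogen. On the alkene, C9 bears chlorine and the ester group, and C2 is the methylene end. Some changes are common to every path: C7-C6 and C1-C3 drop to a single bond, C6-C1 rises to a double bond, and C9-C2 drops to a single bond. Two new bonds form each time, and the reacting atoms form a ring of six atoms at the transition state, with the ester carbonyl group s-cis to the C9-C2 double bond on all four paths.

The fork is which end meets which. On the two meta paths C7-C2 and C3-C9 form, with the chlorine-bearing diene carbon going to the methylene end. On the two ortho paths C7-C9 and C3-C2 form, and the two chlorine-bearing carbons end up bonded to each other. Each pairing then goes by two names, exo and endo, and that gives four products: `COC(=O)[C@]1(Cl)C[C@@]2(Cl)C=C[C@@H]1C2` for exo meta, `COC(=O)[C@@]1(Cl)C[C@H]2C=C[C@]1(Cl)C2` for endo ortho, `COC(=O)[C@@]1(Cl)C[C@@H]2C=C[C@@]1(Cl)C2` for exo ortho and `COC(=O)[C@@]1(Cl)C[C@@]2(Cl)C=C[C@@H]1C2` for endo meta.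

A note on terms before going on: bond orders are Wiberg bond orders in the IAO basis and charges are IAO charges, at B3LYP-D3(BJ)/def2-SVP. Open questions for later me: how far has each new bond come at each transition state? How high is each barrier? Can any one path be named ahead of the others? Does the pairing show up in the charge on C7?

Take exo meta: the optimised structure has 2.04 Å for C7-C2 and 2.48 Å for C3-C9 at the transition state of the exo meta path. Turning to endo ortho, the computed structure shows 2.62 Å for C7-C9 and 2.00 Å for C3-C2 at the transition state of the endo ortho path. Exo ortho comes to 2.67 Å for C7-C9 and 1.98 Å for C3-C2 at the transition state of the exo ortho path. For endo meta, the calculation finds 2.07 Å for C7-C2 and 2.42 Å for C3-C9 at the transition state of the endo meta path.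

How high does each of these structures stand? What follows is electronic energy at ωB97M-V/def2-TZVP on geometries from B3LYP-D3(BJ)/def2-SVP in the gas phase wherever nothing else is named, with each barrier counted from the separated molecules. Path by path, the calculation has a 12.9 kcal/mol barrier in electronic energy above the separated molecules at ωB97M-V/def2-TZVP//B3LYP-D3(BJ)/def2-SVP in the gas phase on the exo meta path. Next stands a 12.5 kcal/mol barrier in electronic energy above the separated molecules at ωB97M-V/def2-TZVP//B3LYP-D3(BJ)/def2-SVP in the gas phase on the endo ortho path. Then comes an 11.9 kcal/mol barrier in electronic energy above the separated molecules at ωB97M-V/def2-TZVP//B3LYP-D3(BJ)/def2-SVP in the gas phase on the exo ortho path. And last, a 13.1 kcal/mol barrier in electronic energy above the separated molecules at ωB97M-V/def2-TZVP//B3LYP-D3(BJ)/def2-SVP in the gas phase on the endo meta path.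

Now the two ortho paths side by side: the barrier in electronic energy above the separated molecules at ωB97M-V/def2-TZVP//B3LYP-D3(BJ)/def2-SVP in the gas phase of the exo ortho path and that of the endo ortho path lie 0.6 kcal/mol apart, which counts as about the same. For the verdict, the exo ortho path and the endo ortho path lie too close to name a winner. Across the four, there is a range of 1.2 kcal/mol between the lowest and the highest value of the barrier in electronic energy above the separated molecules at ωB97M-V/def2-TZVP//B3LYP-D3(BJ)/def2-SVP in the gas phase in the series. Setting endo ortho beside exo meta, the barrier in electronic energy above the separated molecules at ωB97M-V/def2-TZVP//B3LYP-D3(BJ)/def2-SVP in the gas phase on the endo ortho path, 12.5 kcal/mol, and that on the exo meta path, 12.9 kcal/mol, are about the same. Setting exo ortho beside endo meta, the barrier in electronic energy above the separated molecules at ωB97M-V/def2-TZVP//B3LYP-D3(BJ)/def2-SVP in the gas phase on the endo meta path, 13.1 kcal/mol, is higher than that on the exo ortho path, 11.9 kcal/mol.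

What sets the transition states apart? Where along the path do they stand? The transition state is early in all four paths. Which new bond has come further? In the meta pairing, at the transition state of the exo meta path, C3-C9 is less advanced than C7-C2, and C7-C2 is further along than C3-C9 at the transition state of the endo meta path. In the ortho pairing, at the transition state of the endo ortho path, C7-C9 is less advanced than C3-C2, and at the transition state of the exo ortho path, C7-C9 is less advanced than C3-C2. And C7, the diene carbon with the chlorine? In rising order of the charge on C7 at the transition state: the endo ortho path, -0.01 e, and the exo ortho path, -0.01 e, about the same; the endo meta path, 0.02 e, and the exo meta path, 0.02 e, about the same.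

Now the products, each set against the separate starting molecules. For the first of them the calculation has a reaction energy on the exo meta path of -32.6 kcal/mol in electronic energy between the separate, relaxed molecules of the two sides at ωB97M-V/def2-TZVP//B3LYP-D3(BJ)/def2-SVP in the gas phase. Beside it stands a reaction energy on the endo ortho path of -30.5 kcal/mol in electronic energy between the separate, relaxed molecules of the two sides at ωB97M-V/def2-TZVP//B3LYP-D3(BJ)/def2-SVP in the gas phase. Next to that is a reaction energy on the exo ortho path of -30.6 kcal/mol in electronic energy between the separate, relaxed molecules of the two sides at ωB97M-V/def2-TZVP//B3LYP-D3(BJ)/def2-SVP in the gas phase. The remaining one is a reaction energy on the endo meta path of -33.6 kcal/mol in electronic energy between the separate, relaxed molecules of the two sides at ωB97M-V/def2-TZVP//B3LYP-D3(BJ)/def2-SVP in the gas phase.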